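Both rings are six-membered and drawn alike: `C[C@@H:8]1[N:5]=[N:9][CH2:2][CH:6]=[C:7]1C[Si](C)(C)C` and `C[C@H:8]1[N:5]=[N:9][CH2:2][CH:6]=[C:7]1C(=O)C(F)(F)F`. Reading round the ring, C7 is double-bonded to C6, C6 is joined to the methylene carbon C2, C2 to N9, N9 is double-bonded to N5, N5 to C8, and C8, which carries a methyl group, closes back onto C7. The one change stands on C7: a (trimethylsilyl)methyl group in one member, a trifluoroacetyl group in the other.

Which bonds are touched? C8-N5 breaks and C2-N9 breaks, and dinitrogen leaves. C8-C7 rises to a double bond, C6-C2 rises to a double bond, N5-N9 rises to a triple bond, and C7-C6 drops to a single bond. So the varied group sits on an atom that keeps all its neighbours, right next to C8, with C6 between it and C2.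

What should such a group do to the barrier? From these structures the forecaster reasoned that the (trimethylsilyl)methyl group would behave much like a plain alkyl group. The trifluoroacetyl group was expected to act as a conjugating acceptor on C7. The forecaster thought that this acceptor would delocalize the pi density of the forming diene and would lower the transition structure relative to the starting ring. The forecaster concluded that the trifluoroacetyl member would have the lower barrier, and it guessed how wide the gap would be.

What follows is electronic energy at ωB97M-V/def2-TZVP on geometries from B3LYP-D3(BJ)/def2-SVP in the gas phase wherever nothing else is named, with each barrier counted from the reactant at its lowest located minimum. On the direction of the change, the blind forecast that the trifluoroacetyl member would have the lower barrier holds: the barrier in electronic energy above the reactant at its lowest located minimum at ωB97M-V/def2-TZVP//B3LYP-D3(BJ)/def2-SVP in the gas phase for the (trimethylsilyl)methyl member, 17.2 kcal/mol, is higher than that for the trifluoroacetyl member, 15.1 kcal/mol. The blind forecast of 1.5 kcal/mol for the gap by which the trifluoroacetyl member would lie below the other, both barriers taken in electronic energy above the reactant at its lowest located minimum at ωB97M-V/def2-TZVP//B3LYP-D3(BJ)/def2-SVP in the gas phase, came out 0.6 kcal/mol too small, which counts as a hit.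

Between the two members, the barrier in electronic energy above the reactant at its lowest located minimum at ωB97M-V/def2-TZVP//B3LYP-D3(BJ)/def2-SVP in the gas phase of the trifluoroacetyl member lies 2.1 kcal/mol below that of the (trimethylsilyl)methyl member. How far does this gap hang on the level of theory? The barrier in electronic energy above the reactant at its lowest located minimum at B3LYP-D3(BJ)/def2-SVP in the gas phase for the (trimethylsilyl)methyl member, 13.0 kcal/mol, is higher than that for the trifluoroacetyl member, 10.7 kcal/mol.

Bond orders are Wiberg bond orders in the IAO basis and charges are IAO charges, at B3LYP-D3(BJ)/def2-SVP. How far have the two breaking bonds come in each transition state? The mean share of their change in bond order that the two breaking bonds have made at the transition state of the (trimethylsilyl)methyl member, 41%, and that at the transition state of the trifluoroacetyl member, 41%, are about the same. Taken one against the other, at the transition state of the (trimethylsilyl)methyl member, C2-N9 and C8-N5 are about equally far along. In the other member, at the transition state of the trifluoroacetyl member, C8-N5 is less advanced than C2-N9. How evenly do they change? The synchronicity at the transition state of the (trimethylsilyl)methyl member, 0.98, is larger than that at the transition state of the trifluoroacetyl member, 0.72.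

Where does the saddle point lie on the path, and where does the step end? The transition state is central in both members. For the diene and dinitrogen as separate molecules, the reaction energy in electronic energy between the separate, relaxed molecules of the two sides at ωB97M-V/def2-TZVP//B3LYP-D3(BJ)/def2-SVP in the gas phase for the (trimethylsilyl)methyl member, -33.8 kcal/mol, and that for the trifluoroacetyl member, -33.3 kcal/mol, are about the same.

What charge sits on the four atoms that lose a bond? Begin with C8, beside the changed group. The charge on C8 at the transition state of the trifluoroacetyl member, -0.02 e, is more positive than that at the transition state of the (trimethylsilyl)methyl member, -0.06 e. Then comes C2, the other carbon that parts from a nitrogen. The charge on C2 at the transition state of the trifluoroacetyl member, -0.25 e, is more negative than that at the transition state of the (trimethylsilyl)methyl member, -0.22 e. Now the two nitrogens, starting from N9. The charge on N9 at the transition state of the (trimethylsilyl)methyl member, -0.07 e, is more negative than that at the transition state of the trifluoroacetyl member, -0.04 e. The partner of C8 remains. The charge on N5 at the transition state of the (trimethylsilyl)methyl member, -0.09 e, is more negative than that at the transition state of the trifluoroacetyl member, -0.02 e.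

Does the charge on N5 at the transition state go along with the barrier here?

In this pair the lower barrier in electronic energy above the reactant at its lowest located minimum at ωB97M-V/def2-TZVP//B3LYP-D3(BJ)/def2-SVP in the gas phase goes with the less negative charge on N5 at the transition state.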